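On the left of the board we draw `O=c1cc[cH:2][cH:3]o1>>[O-]C1=CC=[C+:2][CH2:3]O1`, and on the right `C[C:8]1=[C:1](N)O[CH2:10][C:4]1=[O:11]>>C[C:8](=[C:4]=[O:11])[C@:1]1(N)O[CH2:10]1`; we call them the first reaction and the second reaction, and we take them in turn.

We begin on the left. What goes in is `O=c1cc[cH:2][cH:3]o1`, a pyranone: a ring of six atoms, five carbons and one oxygen, with a carbonyl group on a carbon next to the ring oxygen. Each of the other four ring carbons bears one hydrogen, and these are all the hydrogens the molecule has. Two of these carbons carry labels. C3 is the ring oxygen's other carbon neighbour, the one that is not the carbonyl carbon. C2 is the next carbon along the ring, and H2 is the hydrogen on C2.

Now to what changes. H2 walks from C2 to the carbon next door. C2-H2 breaks and C3-H2 forms, one bond of each kind, and the ring itself remains a ring of six. Written with alternating bonds, the pyranone has a double bond between the two labelled carbons, and on the right of the arrow C3-C2 drops to a single bond. What comes out is `[O-]C1=CC=[C+:2][CH2:3]O1`. C3 is now a methylene carbon with two hydrogens, still bonded to the ring oxygen. C2 bears no hydrogen, has just two neighbours and is drawn with a positive formal charge. The oxygen that was the carbonyl oxygen is drawn with a negative formal charge and a single bond to its carbon. The two double bonds that remain in the ring are redrawn: one runs from the former carbonyl carbon to its carbon neighbour, the other ends at C2. At the saddle point the reacting atoms C2, C3 and H2 form a ring of three.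

The level is ωB97M-V/def2-TZVP on geometries from B3LYP-D3(BJ)/def2-SVP in the gas phase throughout; each barrier is counted from the minimum at the reactant end of the path. Zero-point and thermal terms come from a frequency calculation at B3LYP-D3(BJ)/def2-SVP, at 298.15 K. The barrier of the first reaction, kind by kind, in kcal/mol: 78.3 (electronic energy), 74.8 (with zero-point energy), 75.0 (enthalpy), 74.5 (free energy, harmonic, 1 atm), 74.5 (free energy, low modes after Grimme, 1 M).

Now the right of the board. What goes in is `C[C:8]1=[C:1](N)O[CH2:10][C:4]1=[O:11]`, a furanone: a ring of five atoms, four carbons and one oxygen. We go round it. C8 bears a methyl group and is doubly bonded to C1. C1 bears an amino group and is bonded to the ring oxygen. The ring oxygen is bonded to C10, a methylene carbon. C10 is bonded to C4, the carbonyl carbon, whose oxygen is O11, and C4 is bonded to C8, which completes the circle. We count the hydrogens too: three on the methyl group, two on the amino nitrogen, two on C10. That makes seven bonds to hydrogen, and every one of them appears again on the right of the arrow.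

Here it is a carbon that moves. C10 lets go of the carbonyl carbon and takes hold of the carbon with the amino group. C10-C4 breaks and C10-C1 forms. C10 keeps its bond to the ring oxygen and C1 keeps its own, and with the new bond these atoms make a ring of three: C1, the oxygen and C10, an epoxide with the amino group on C1. The ring of five is gone. C1-C8 drops to a single bond and C4-C8 rises to a double bond. C4 is still doubly bonded to O11 and now has only two neighbours, and C8, C4 and O11 make up a chain of two cumulated double bonds, a ketene. What comes out is `C[C:8](=[C:4]=[O:11])[C@:1]1(N)O[CH2:10]1`. C8 holds the methyl group, the ketene end and the epoxide. C1 is drawn as a stereocentre with four different partners: the amino nitrogen, the ring oxygen, C10 and C8. At the saddle point four of the five named atoms, C1, C8, C4 and C10, form a ring, and O11, at one end of a bond that changes, stands outside it.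

For the second reaction, in kcal/mol: 77.3 in electronic energy, 74.8 with zero-point energy, 74.8 as an enthalpy, 75.0 as a free energy (harmonic, 1 atm), 74.9 as a free energy (low modes after Grimme, 1 M). A move of the standard state from 1 atm to 1 M changes neither free-energy barrier: one species goes in and one saddle point comes out in each reaction. The low modes' treatment after Grimme moves the first reaction's barrier by 0.0 and the second's by -0.1 kcal/mol in the last step, apart from the standard state.

We step back and read the drawings once again. They are alike in some things. Each starts from a ring that holds one oxygen and bears a carbonyl group, and in each a single atom passes from one carbon to another, with one bond made and one bond given up. They are unlike in much. One ring has six atoms, the other five. The pyranone has neither a nitrogen nor a methyl group. The pyranone keeps its ring, while the furanone trades a ring of five for a ring of three. The pyranone's product is drawn with two formal charges, the furanone's with none. The wandering atom goes to the adjacent carbon on the left of the board, and on the right to a carbon one position further on.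

Reading the two arrows side by side, in the first reaction a hydrogen is among the atoms whose bonds form or break, in the second reaction none is; both start from one molecule and end as one. For the hydrogen shift in the pyranone and the ring contraction in the furanone, the calculation finds that with zero-point energy the first reaction's barrier changes by -3.5 and the second reaction's by -2.5 kcal/mol: the lower step, by 1.0 kcal/mol, is the first reaction's. We count four bonds to hydrogen on the pyranone and seven on the furanone, and in the calculation above 2,500 cm-1 the first reaction has four modes in the reactant and three at the saddle point, the second seven and seven; in both the first count equals the number of bonds to hydrogen atoms; C2-H2, the one bond to hydrogen that breaks in the first reaction, stands beside one such mode that is missing at its saddle point; the second reaction has no bond to hydrogen that breaks and keeps every such mode. Sorted into the stretches of the bonds to hydrogen and everything else, the modes above 2,500 cm-1 move the first reaction's barrier by -4.8 and the second's by 0.0 kcal/mol: the first reaction's part is the lower by 4.8 kcal/mol; all other modes together move the first's by +1.3 and the second's by -2.5 kcal/mol. In our pair, one hydrogen shift and one carbon shift, the zero-point step is the lower where a hydrogen is among the atoms whose bonds form or break, as in 79 of 100 pairs of this kind. The modes above 2,500 cm-1 are the stretches of the bonds to hydrogen; in the first reaction the hydrogen whose bond breaks has no such stretch at the saddle point, and that stretch's zero-point energy comes off the barrier. The pyranone's hydrogen goes from one ring carbon to its neighbour, and -3.5 kcal/mol is the first reaction's zero-point step; the 830 reactions from one molecule, where a hydrogen goes from carbon to carbon, have a median of -3.7, with the first tenth at -5.2 and the last at -2.7 kcal/mol: it lies between the two tenths. Our furanone hands a methylene carbon from one carbon to another, and -2.5 kcal/mol is the second reaction's zero-point step; the 2,894 reactions from one molecule with no hydrogen among the atoms whose bonds form or break, whose changing bonds close a ring of four, have a median of -1.9, with the first tenth at -3.3 and the last at -0.8 kcal/mol: it lies between the two tenths. Back at the two arrows on the board, in electronic energy and in free energy (low modes after Grimme, 1 M) alike the two barriers lie within 1.0 kcal/mol of each other.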